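The bonds to be made and broken are read from the labelled reaction `[CH:9]#[N+:7][CH2-:1].COC(=O)OC[C:2]#[CH:6]>>COC(=O)OC[C:2]1=[CH:6][CH:9]=[N:7][CH2:1]1`. As drawn, from left to right, this step is a 1,3-dipolar cycloaddition of a nitrile ylide to an alkyne. Two bonds form, C9-C6 and C1-C2, and no bond breaks. Two molecules stand on the left. The nitrile ylide is a chain of three heavy atoms: C9, which carries one hydrogen, is triple-bonded to N7, and N7 is singly bonded to C1, which carries two hydrogens. As drawn, N7 has a formal positive charge and C1 a formal negative charge. The alkyne has its triple bond between C2 and C6. C6 is the terminal carbon and carries one hydrogen. C2 carries a methylene group, which is linked through oxygen to a methyl carbonate group. One molecule stands on the right: a neutral five-membered ring of four carbons and one nitrogen, with the carbonate-bearing methylene as its side chain. C6-C2 drops to a double bond, and the carbon-nitrogen triple bond of the ylide is drawn double in the product. C1 is now a ring methylene between N7 and C2, and it has no formal charge. Both levels are run on one set of geometries, from B3LYP-D3(BJ)/def2-SVP; a reaction energy is the difference between the separate, relaxed molecules of the two sides; the energies are electronic, in the gas phase. The reaction energy of this step is -89.9 kcal/mol at B3LYP/def2-SVP, -95.7 kcal/mol at B3LYP-D3(BJ)/def2-SVP: a shift of -5.8 kcal/mol. Within the class, over 296 counted steps, the same change of level shifts the reaction energy by -7.3 kcal/mol in the median, by -9.4 kcal/mol to -5.8 kcal/mol in eight of ten; among those counted, this step lies at the upper end of that span. Given a further step of the class, the class's rule gives its reaction energy at B3LYP-D3(BJ)/def2-SVP as the one at B3LYP/def2-SVP less 7.3 kcal/mol, give or take 2.1 kcal/mol (how far the span above reaches from its median); what the margin covers is the shift's spread among the counted steps, not the error of either level. On this step: -89.9 kcal/mol less 7.3 kcal/mol gives -97.2 kcal/mol; the value computed at B3LYP-D3(BJ)/def2-SVP is -95.7 kcal/mol, a gap of 1.5 kcal/mol, inside the margin.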